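`COc1cccc(/[C:2]([CH3:9])=[CH:8]/[CH:7]=[O:3])c1`

H9-O3 has to be made and H9-C9 has to be broken in `COc1cccc(/[C:2]([CH3:9])=[CH:8]/[CH:7]=[O:3])c1>>COc1cccc([C:2](=[CH2:9])/[CH:8]=[CH:7]\[OH:3])c1`: what does this step change at its reacting atoms, and how high is its barrier?

The step drawn here, read from left to right, is a [1,5] sigmatropic shift of hydrogen from a methyl group, cis to the carbonyl group, to the oxygen of an enone or enal, giving a dienol.

The reactant is an enal. Its carbonyl carbon C7 carries one hydrogen, is double-bonded to O3 and is joined by a single bond to C8. C8 bears one hydrogen and is the partner of C2 in the double bond C2-C8. C2 carries two further groups: the methyl carbon C9, with three hydrogens, H9 among them, and a phenyl ring that has a methoxy group meta to C2. As drawn, C9 and C7 stand cis across C2-C8, and the phenyl ring stands trans to C7. O3 bears no hydrogen in the reactant.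

In the step, H9-C9 breaks and H9-O3 forms. C9-C2 rises to a double bond, and C9 is now a methylene end with two hydrogens. C2-C8 drops to a single bond. C8-C7 rises to a double bond, with C2 and O3 cis across it. C7-O3 drops to a single bond, and O3 now bears the former H9 as a hydroxyl group.

In the steps of this class one molecule passes through the saddle point; either barrier is a height above the reactant at its lowest located minimum; energies, harmonic frequencies and geometries are from B3LYP-D3(BJ)/def2-SVP, the gas ideal, 1 atm, 298.15 K. A free energy of activation holds more than the electronic barrier: the changes in zero-point energy and thermal enthalpy, and the entropy change times minus the temperature. The electronic barrier of this step, 26.5 kcal/mol, becomes 24.9 kcal/mol in free energy: the correction amounts to -1.6 kcal/mol. In the 225 steps counted for this class the median correction is -1.6 kcal/mol, four in five from -2.0 kcal/mol to -1.2 kcal/mol; this step's correction lies inside that range. To estimate a further step of this class, take 1.6 kcal/mol off its electronic barrier and expect to be within 0.4 kcal/mol, as for at least four in five counted steps. Checked on this step itself: 24.9 kcal/mol from the rule, 24.9 kcal/mol from the calculation, a distance of 0.0 kcal/mol, inside the margin.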